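Student: How high is the barrier of this step, and how far does that number differ from level to level?

Tutor: Let us take the bonds first, and read them off the reaction as drawn: `COC(OC)/[C:7](=[N:1]\C)[N:5]=[N+:8]=[N-:2]>>COC(OC)[c:7]1[n:1](C)[n:2][n:8][n:5]1`. N1, which carries the methyl group, is doubly bonded to C7, and C7 also holds the chain of N5, N8 and N2. The one bond that forms is N1-N2, between N1 and the end of that chain. It closes a ring of five atoms: C7, N1, N2, N8 and N5. No bond breaks outright in the drawing. With the product written in alternating bonds, N1-C7 and N5-N8 each drop to a single bond and C7-N5 rises to a double bond. The carbon with its two methoxy groups stays on C7 on both sides.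

As drawn, from left to right, this step is an azide-tetrazole ring closure.

The saddle point and the minima on both sides were optimised at B3LYP-D3(BJ)/def2-SVP, and every other level here is a single point on those structures. Two questions are now open. How high is the barrier at each level, and what reaction energy goes with it? How far does each barrier stand from the one at the level of the optimisation?

Before any energy, the convention: what follows is electronic energy at B3LYP-D3(BJ)/def2-SVP in the gas phase wherever nothing else is named, with each barrier counted from the reactant at its lowest located minimum.

For the step as drawn, the calculation finds a barrier of 13.3 kcal/mol in electronic energy above the reactant at its lowest located minimum at B3LYP-D3(BJ)/def2-SVP in the gas phase. The whole step comes with a reaction energy in electronic energy between the separate, relaxed molecules of the two sides at B3LYP-D3(BJ)/def2-SVP in the gas phase that comes to -19.4 kcal/mol.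

Now for the single points, beginning with the two that change the basis set alone. The first of them gives a barrier of 11.5 kcal/mol in electronic energy above the reactant at its lowest located minimum at B3LYP-D3(BJ)/6-31G(d)//B3LYP-D3(BJ)/def2-SVP in the gas phase. Beside it stands a reaction energy in electronic energy between the separate, relaxed molecules of the two sides at B3LYP-D3(BJ)/6-31G(d)//B3LYP-D3(BJ)/def2-SVP in the gas phase that comes to -22.2 kcal/mol. Going from B3LYP-D3(BJ)/def2-SVP to B3LYP-D3(BJ)/6-31G(d)//B3LYP-D3(BJ)/def2-SVP, in electronic energy in the gas phase, lowers the barrier, counted from the reactant at its lowest located minimum, by 1.7 kcal/mol.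

The second change of basis set brings a barrier of 13.8 kcal/mol in electronic energy above the reactant at its lowest located minimum at B3LYP-D3(BJ)/def2-TZVP//B3LYP-D3(BJ)/def2-SVP in the gas phase. With it comes a reaction energy in electronic energy between the separate, relaxed molecules of the two sides at B3LYP-D3(BJ)/def2-TZVP//B3LYP-D3(BJ)/def2-SVP in the gas phase that comes to -18.2 kcal/mol. Going from B3LYP-D3(BJ)/def2-SVP to B3LYP-D3(BJ)/def2-TZVP//B3LYP-D3(BJ)/def2-SVP, in electronic energy in the gas phase, moves the barrier, counted from the reactant at its lowest located minimum, by 0.5 kcal/mol, which counts as about the same.

The last single point changes functional and basis set at once, and the step there has a barrier of 14.5 kcal/mol in electronic energy above the reactant at its lowest located minimum at M06-2X/6-31G(d)//B3LYP-D3(BJ)/def2-SVP in the gas phase. Beside it stands a reaction energy in electronic energy between the separate, relaxed molecules of the two sides at M06-2X/6-31G(d)//B3LYP-D3(BJ)/def2-SVP in the gas phase that comes to -26.3 kcal/mol. Going from B3LYP-D3(BJ)/def2-SVP to M06-2X/6-31G(d)//B3LYP-D3(BJ)/def2-SVP, in electronic energy in the gas phase, raises the barrier, counted from the reactant at its lowest located minimum, by 1.2 kcal/mol. Outside that comparison, ωB97M-V/def2-TZVP, which benchmarks usually find more accurate, gives this step a reaction energy of -25.7 kcal/mol on the same geometries.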